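A: The bonds to name in `O=[c:4]1[o:5][c:1](-c2ccc(-c3ccc(F)cc3)o2)[n:2][s:3]1>>O=[C:4]=[O:5].Fc1ccc(-c2ccc([C:1]#[N+:2][S-:3])o2)cc1` are C1-O5 and S3-C4: both have to break, and no new bond forms between atoms that start apart.

B: Where do those two sit in the reactant?

A: In the five-membered ring, which runs C1, N2, S3, C4, O5 and back to C1. C4 carries a carbonyl oxygen outside the ring and is bonded to S3 and O5. C1 carries the furan ring, and the furan ring in turn carries the fluorophenyl group.

B: Cutting both bonds frees what?

A: C4 leaves with O5 and its carbonyl oxygen, and those three atoms make up `O=C=O`, carbon dioxide. The other fragment keeps C1, N2 and S3 as a chain, with the furan ring still on C1: `Fc1ccc(-c2ccc(C#[N+][S-])o2)cc1`, a nitrile sulfide.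

B: And the bonds that remain between those atoms?

A: C4-O5 is single in the ring and rises to a double bond in carbon dioxide. C1-N2 is drawn double in the ring and triple in the product. The product as drawn bears a formal plus on N2 and a formal minus on S3.

B: The nitrogen and the sulfur stay bonded on both sides, then, and the furan and fluorophenyl rings are drawn unchanged?

A: Yes. Every bond change sits among the five ring atoms: one molecule goes in, two come out.

B: How high is the saddle point on the way from the ring to those two molecules?

A: No structure was relaxed in a solvent: each number there rests on single points at the gas-phase geometries and is set against the gas phase; energies are electronic, at B3LYP-D3(BJ)/def2-SVP, the barrier counted from the minimum at the reactant end of the path; 0.5 kcal/mol or less counts as about the same.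

B: The saddle point in question joins the ring to carbon dioxide and the nitrile sulfide.

A: The calculation gives the loss of carbon dioxide from the ring a barrier of 35.0 kcal/mol in the gas phase.

B: The conductor-like model lowers the barrier by 0.9 kcal/mol in acetonitrile and lowers it by 0.4 kcal/mol in toluene: the second counts as about the same as in the gas phase.

A: SMD lowers the barrier by 1.2 kcal/mol in acetonitrile and lowers it by 0.9 kcal/mol in toluene.

B: The conductor-like model and SMD lie within 0.5 kcal/mol of each other in the barrier, for each solvent.

A: The charges are IAO charges.

B: The labelled atoms are the five ring atoms C1, N2, S3, C4 and O5 as drawn: C1-O5 and S3-C4 break, C1-N2 ends as a triple bond, and C4-O5 rises to a double bond.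

A: The labelled atoms bear 0.19 e less charge, whatever its sign, at the transition state than at the reactant end of the path.

B: Take 100 steps computed alike whose labelled atoms bear over 0.10 e less charge, signs aside, at the transition state: acetonitrile in the conductor-like model lowers the barrier in 31 of them, leaves it about the same in 35 and raises it in 34; this step is among the 31 with the lower barrier; in SMD acetonitrile lowers this step's barrier. With the geometries unchanged, a better level, ωB97M-V/def2-TZVP, gives this step a gas-phase barrier of 42.9 kcal/mol.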